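The step as drawn is `COC(=O)[N:8]=[N+:5]=[N-:7].C[C:4]#[C:9]CO>>COC(=O)[n:8]1[n:5][n:7][c:9](CO)[c:4]1C`. On the azide, N8 at one end of the nitrogen chain carries the ester group, bonded through its carbonyl carbon; N5 stands in the middle of the chain with a formal positive charge, and N7 at the far end has a formal negative charge and no substituent. Across the triple bond, C4 carries a methyl group and C9 a hydroxymethyl group, and neither carbon bears a hydrogen.

The step drawn here, read from left to right, is a 1,3-dipolar cycloaddition of an azide to an alkyne.

Two bonds form, N8-C4 and N7-C9. The new ring in the product as drawn has five atoms. In that ring N5 sits between N8 and N7, and C4 and C9 are neighbours, so the methyl group stands next to the ester group on the ring, and the hydroxymethyl group stands next to N7. The drawn product carries no formal charges. The methoxy part of the ester group and the hydroxyl group take no part in the bonds that form.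

The path runs from the reactant end to the product end, and energies and bond orders now come in. What follows is electronic energy at B3LYP-D3(BJ)/def2-SVP in the gas phase, with each barrier counted from the complex of the two partners, wherever nothing else is named. By bond order is meant the Wiberg bond order in the IAO basis. The path has a single stage.

How far does N8 stand from C4, and N7 from C9, on the way up? At 26% of the stretch of the path in which the bonds change, the electronic energy at B3LYP-D3(BJ)/def2-SVP in the gas phase is 22.8 kcal/mol above the complex of the two partners, with N8-C4 at 2.32 Å (bond order 0.19), N7-C9 at 2.19 Å (0.27).

Where does the transition state lie? 29% of the stretch of the path in which the bonds change lies before the transition state.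

Is that transition state early or late? Early or late is judged here by the bond orders: on average the two forming bonds have come 21% of their way at the transition state (early under 40%, late over 60%), which makes it early; the place on the way, in per cent of the stretch, is a second measure.

How high does it stand? The climb comes out as a barrier of 23.0 kcal/mol at B3LYP-D3(BJ)/def2-SVP in the gas phase, in electronic energy, above the complex of the two partners, beside a barrier of 26.1 kcal/mol at ωB97M-V/def2-TZVP//B3LYP-D3(BJ)/def2-SVP in the gas phase, in electronic energy, above the complex of the two partners.

Which lengths and bond orders do N8-C4 and N7-C9 reach in the closing part of the stretch? At 99% of the stretch of the path in which the bonds change, the electronic energy at B3LYP-D3(BJ)/def2-SVP in the gas phase is 38.3 kcal/mol below the complex of the two partners, with N8-C4 at 1.51 Å (bond order 1.09), N7-C9 at 1.39 Å (1.22). From the point at 99% of that stretch the energy has 19.7 kcal/mol yet to fall to the minimum at the product end of the path. The step as a whole carries a reaction energy of -58.0 kcal/mol at B3LYP-D3(BJ)/def2-SVP in the gas phase, in electronic energy, between the minima at the two ends of the path.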